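Two bonds have to break in `COC(OC)/C(C)=[C:9]1\[CH2:1][C:3](=O)[O:8]1>>COC(OC)C(C)=[C:9]=[O:8].O=[C:3]=[CH2:1]`: C1-C9 and C3-O8, and no bond has to be made between atoms that start out unlinked. The step drawn here, read from left to right, is a [2+2] cycloreversion of a 4-alkylidene beta-lactone to two ketenes.

The reactant `COC(OC)/C(C)=[C:9]1\[CH2:1][C:3](=O)[O:8]1` is built on a four-membered ring of C1, C3, O8 and C9. C1 is the ring's methylene carbon: it has two hydrogens and is bonded to C3 and C9. C3 is the lactone carbonyl carbon, with its carbonyl oxygen outside the ring and a single bond to the ring oxygen O8. O8 in turn links C3 to C9. C9 bears no hydrogen; it carries a carbon-carbon double bond pointing out of the ring as drawn. The unlabelled carbon at the far end of that double bond has a methyl group and a dimethoxymethyl group, a carbon with one hydrogen and two methoxy groups. None of the bonds in these two groups stands among those that change.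

C1-C9 and C3-O8 share no atom, so they are opposite sides of the ring, and breaking both leaves two fragments. One is `[CH2:1]=[C:3]=O`, holding C1 and C3: C1-C3 rises to a double bond, and C3 keeps its carbonyl oxygen. The other is `COC(OC)C(C)=[C:9]=[O:8]`, holding C9 and O8: O8-C9 rises to a double bond, and C9 keeps its double bond to the carbon with the methyl and dimethoxymethyl groups.

On geometries from B3LYP-D3(BJ)/def2-SVP throughout: electronic energies in the gas phase, with barriers from the reactant at its lowest located minimum. At B3LYP-D3(BJ)/def2-SVP this step's barrier is 45.2 kcal/mol, at B3LYP-D3(BJ)/def2-TZVP 42.0 kcal/mol: a move by -3.2 kcal/mol. The 42 steps of its class computed alike show -4.1 kcal/mol in the median for that change, eight of ten between -4.5 kcal/mol and -3.4 kcal/mol: this step lies over the upper end of that span. What to allow for on a next step of this class computed alike: 0.7 kcal/mol around the barrier at B3LYP-D3(BJ)/def2-SVP with the class's median added, as in eight of ten or more of these steps. For this step the sum did not come within the allowance: 41.1 kcal/mol, 0.9 kcal/mol from its barrier at B3LYP-D3(BJ)/def2-TZVP; without the median added the miss is 3.2 kcal/mol; this step is itself among the 42 steps counted.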